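We begin with what sits on and next to the reacting atoms in the drawing: `N#C[C:9](=[CH2:3])[CH-:2][N+:1]#[C:5]c1cc(F)cc(F)c1>>N#C[C:9]1=[CH:2][N:1]=[C:5](c2cc(F)cc(F)c2)[CH2:3]1`. C5 carries a difluorophenyl ring and is drawn with a triple bond to N1, which bears the formal positive charge. C2, bonded to N1, bears the formal negative charge and one hydrogen. C9 carries the cyano group and links C2 to the methylene end, C3. On the right, C5-C3 is a new bond and closes a five-membered ring of C5, C3, C9, C2 and N1. C9-C3 drops to a single bond, C2-C9 rises to a double bond, and C5-N1 is drawn double. The step drawn here, read from left to right, is a 1,5-electrocyclisation of a C-vinyl nitrile ylide.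

The saddle point and the minima on both sides were optimised at B3LYP-D3(BJ)/def2-SVP, and each other level here is a single point on those geometries. How high is the saddle point above the open chain, and how far does that number differ from level to level? The setting, unless another is named: electronic energy, B3LYP-D3(BJ)/def2-SVP, the gas phase, with a barrier measured from the reactant at its lowest located minimum.

We take the shifts first, one functional after another. With B3LYP-D3(BJ)/def2-SVP as the reference, B3LYP/6-31G(d)//B3LYP-D3(BJ)/def2-SVP moves the barrier, counted from the reactant at its lowest located minimum, by no more than 0.6 kcal/mol, in electronic energy in the gas phase: the two values count as about the same. Next come three levels that share a functional and differ in basis set. With B3LYP-D3(BJ)/def2-SVP as the reference, M06-2X/6-311+G(d,p)//B3LYP-D3(BJ)/def2-SVP moves the barrier, counted from the reactant at its lowest located minimum, by no more than 1.0 kcal/mol, in electronic energy in the gas phase: the two values count as about the same. For the second of the three, with B3LYP-D3(BJ)/def2-SVP as the reference, M06-2X/6-31G(d)//B3LYP-D3(BJ)/def2-SVP moves the barrier, counted from the reactant at its lowest located minimum, by no more than 0.8 kcal/mol, in electronic energy in the gas phase: the two values count as about the same. For the third, with B3LYP-D3(BJ)/def2-SVP as the reference, M06-2X/def2-TZVP//B3LYP-D3(BJ)/def2-SVP moves the barrier, counted from the reactant at its lowest located minimum, by no more than 0.1 kcal/mol, in electronic energy in the gas phase: the two values count as about the same. One further functional remains. With B3LYP-D3(BJ)/def2-SVP as the reference, ωB97X-D/6-311+G(d,p)//B3LYP-D3(BJ)/def2-SVP gives a barrier, counted from the reactant at its lowest located minimum, that is 2.5 kcal/mol lower, in electronic energy in the gas phase.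

What are the barriers themselves, in the same order? Keeping the structures of the saddle point and of the minima on both sides as B3LYP-D3(BJ)/def2-SVP gave them, the barrier in electronic energy above the reactant at its lowest located minimum in the gas phase is 12.0 kcal/mol at B3LYP-D3(BJ)/def2-SVP, 11.4 kcal/mol at B3LYP/6-31G(d), 11.0 kcal/mol at M06-2X/6-311+G(d,p), 11.2 kcal/mol at M06-2X/6-31G(d), 11.9 kcal/mol at M06-2X/def2-TZVP and 9.5 kcal/mol at ωB97X-D/6-311+G(d,p).

Now the two ends of the step, the open chain and the closed ring, taken in the same order. The geometry's own level gives a reaction energy of -45.9 kcal/mol between the reactant and the product, each at its lowest located minimum, in electronic energy at B3LYP-D3(BJ)/def2-SVP in the gas phase. The first single point gives a reaction energy of -47.4 kcal/mol between the reactant and the product, each at its lowest located minimum, in electronic energy at B3LYP/6-31G(d)//B3LYP-D3(BJ)/def2-SVP in the gas phase. The three levels sharing a functional begin with a reaction energy of -51.9 kcal/mol between the reactant and the product, each at its lowest located minimum, in electronic energy at M06-2X/6-311+G(d,p)//B3LYP-D3(BJ)/def2-SVP in the gas phase. The second of them has a reaction energy of -53.8 kcal/mol between the reactant and the product, each at its lowest located minimum, in electronic energy at M06-2X/6-31G(d)//B3LYP-D3(BJ)/def2-SVP in the gas phase. The third has a reaction energy of -50.5 kcal/mol between the reactant and the product, each at its lowest located minimum, in electronic energy at M06-2X/def2-TZVP//B3LYP-D3(BJ)/def2-SVP in the gas phase. The remaining functional closes the series with a reaction energy of -53.8 kcal/mol between the reactant and the product, each at its lowest located minimum, in electronic energy at ωB97X-D/6-311+G(d,p)//B3LYP-D3(BJ)/def2-SVP in the gas phase.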